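What does it take, in energy, to carry `c1ccc([CH2:9][C:6][Cl:8])nc1>>c1ccc(/[CH:9]=[CH:6]\[Cl:8])nc1` from left to right?

The step drawn here, read from left to right, is a 1,2-shift of hydrogen in a singlet carbene.

On the left, C6 has just two bonds, one to Cl8 and one to C9. C9 carries H9, a second hydrogen and a six-membered ring with one nitrogen. On the right, the former H9 is bonded to C6, and Cl8 is still on C6. So H9-C6 forms, H9-C9 breaks, and C9-C6 rises to a double bond.

What do the distances around H9 look like along the way? The path opens with an H9-C9 distance of 1.11 Å at the reactant end of the path. The saddle point in the calculation has H9-C6 at 1.39 Å and H9-C9 at 1.26 Å at the transition state. The path closes with an H9-C6 distance of 1.09 Å at the product end of the path.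

What motion carries H9 across? The computed saddle point has a single imaginary frequency of 1031i cm-1. H9-C6 makes up 67% of the stretching of the two forming and breaking bonds in the imaginary mode.

Charges are IAO charges and bond orders are Wiberg bond orders in the IAO basis. How far has each bond come at the saddle point? The computed structure has a bond order of 0.38 for H9-C6 at the transition state and a bond order of 0.52 for H9-C9. As fractions of the whole change, H9-C6 stands at 38% of its change in bond order, and H9-C9 stands at 41% of its change in bond order.

What of the two other bonds at C6? The same structure has a bond order of 1.41 for C9-C6 and a bond order of 1.10 for Cl8-C6.

Where, then, does the saddle point lie between the two ends? On average the two forming and breaking bonds stand at 39% of their change in bond order, and the saddle point is early.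

How does charge shift between the two carbons on the way up? C9 carries -0.28 e on C9 at the reactant end of the path and -0.17 e on C9 at the transition state. C6 carries -0.15 e on C6 at the reactant end of the path and -0.26 e on C6 at the transition state.

That leaves the opening question: how high is the climb, and where does the step end? Here the level is B3LYP-D3(BJ)/def2-SVP in the gas phase, energies are told in enthalpy and a barrier is measured from the minimum at the reactant end of the path, save where something else is named. Level after level on the same structures (the saddle point and the minima on both sides, from B3LYP-D3(BJ)/def2-SVP), the barrier in enthalpy above the minimum at the reactant end of the path in the gas phase reads 7.8 kcal/mol at B3LYP-D3(BJ)/def2-SVP, 7.6 kcal/mol at M06-2X/def2-TZVP, 7.8 kcal/mol at ωB97X-D/def2-SVP and 8.8 kcal/mol at ωB97X-D/def2-TZVP.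

The step ends with a reaction energy of -62.6 kcal/mol at B3LYP-D3(BJ)/def2-SVP in the gas phase, in enthalpy, between the minima at the two ends of the path.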